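Look at the groups on and next to the reacting atoms in this reaction: `C[C@]1(C(F)(F)F)C[C@@H:6]2[N:1]=[N:4][C@H:2]1[CH:7]=[N:3]2>>C[C@]1(C(F)(F)F)C[CH:6]=[N:3][CH:7]=[CH:2]1.[N:4]#[N:1]`. The step drawn here, read from left to right, is a retro-Diels-Alder loss of dinitrogen from the bicyclic adduct of an azine and an alkene.

What are you looking at on the left? The reactant is a bicycle with two bridgehead carbons, C2 and C6, each bearing one hydrogen. Three bridges of two atoms each run between them, and each pair of bridges makes up a six-membered ring. One bridge is the nitrogen-nitrogen double bond N4-N1, with N4 bonded to C2 and N1 bonded to C6. The second bridge is the carbon-nitrogen double bond N3-C7, with C7 bonded to C2 and N3 bonded to C6. C7 bears one hydrogen, and N3 bears none. The remaining bridge is all carbon: a methylene group on C6 and a quaternary carbon on C2.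

And the substituents? That quaternary carbon carries a methyl group and a trifluoromethyl group, and it is the direct neighbour of C2. The reacting carbons themselves bear only hydrogen beyond their ring bonds, and N1 and N4 bear nothing beyond each other and their bridgehead carbons.

Which bonds change? C2-N4 breaks, and N1-C6 breaks. N4-N1 rises to a triple bond, and that pair of atoms comes away as dinitrogen. C2-C7 rises to a double bond. C6-N3 rises to a double bond, and N3-C7 drops to a single bond.

What is new on the right? Beside dinitrogen stands a molecule with one six-membered ring, and that ring holds two double bonds linked through N3-C7. C2 now bears no nitrogen, and C6 has N3 as its one nitrogen.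

Counted from the reactant at its lowest located minimum; in this class one molecule passes through the saddle point; all at B3LYP-D3(BJ)/def2-SVP, geometries and harmonic frequencies too, as an ideal gas at 298.15 K and 1 atm. Added here are the changes in zero-point energy and thermal enthalpy and the entropy term, which is minus the temperature times the change in entropy. A correction of -2.2 kcal/mol leads from 7.7 kcal/mol in electronic energy to 5.5 kcal/mol in free energy. The entropy term alone comes to -0.5 kcal/mol: a single molecule keeps its translation and nearly all its rotation on the way to the saddle point. 214 reactions counted for the class: a median correction of -2.2 kcal/mol, four in five between -2.4 kcal/mol and -1.9 kcal/mol; here it lies inside that range. A margin of 0.3 kcal/mol around the electronic barrier less 2.2 kcal/mol took in at least four in five of these reactions: keep it for a further reaction. Here: 5.5 kcal/mol with the median correction, 5.5 kcal/mol by the calculation: 0.0 kcal/mol apart, inside the margin.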